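In the diene `Br[C:3]([CH:5]=[CH2:2])=[CH2:6]` bromine sits on C3, an inner carbon of the chain C2, C5, C3, C6. C3 is bonded to the methylene end C6 and to C5, and C5 is bonded to the methylene end C2. The aldehyde `C1CC1[CH:1]=[O:7]` carries a cyclopropyl group on its carbonyl carbon C1, and O7 is joined to C1 by the double bond.

Two bonds form on every path, and the two ends of the diene can meet C1 and O7 in two ways. On the para paths C2-C1 and C6-O7 form. The exo para path leads to `Br[C:3]1=[CH:5][CH2:2][C@@H:1](C2CC2)[O:7][CH2:6]1`, and the endo para path leads to `Br[C:3]1=[CH:5][CH2:2][C@H:1](C2CC2)[O:7][CH2:6]1`. These two drawings are mirror images, and each path gives both enantiomers. On the meta paths C6-C1 and C2-O7 form, and the endo meta and exo meta paths both lead to `Br[C:3]1=[CH:5][CH2:2][O:7][C@@H:1](C2CC2)[CH2:6]1`. In all four, the bond between C3 and C5 rises to a double bond, while C2-C5, C3-C6 and C1-O7 drop to single bonds. The reacting atoms form a ring of six atoms at each transition state.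

The forecaster reasoned that the bromine on C3 would polarise the diene. It reasoned that C6 would be the more nucleophilic end and that C2 would accept the oxygen more readily. The forecaster thought that C1 would be the electrophilic end of the aldehyde. The forecaster argued that pairing C6 with C1 and C2 with O7 would be the best match. It expected that oxygen on C6 beside the bromine-bearing carbon would be mismatched and would put both para transition states above the meta ones. The forecaster reasoned that the cyclopropyl group would offer no stabilising contact in the endo arrangement. The forecaster judged that endo placement would carry a penalty against the diene, and that exo would lie below endo in both series by a margin smaller than the gap between meta and para.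

Energies are given in electronic energy at ωB97M-V/def2-TZVP//B3LYP-D3(BJ)/def2-SVP in the gas phase, unless something else is named, and a barrier is counted from the separated molecules. As to the four barriers, the blind forecast that the barriers would rise in the order the exo meta path, the endo meta path, the exo para path and the endo para path does not hold: in rising order of the barrier in electronic energy above the separated molecules at ωB97M-V/def2-TZVP//B3LYP-D3(BJ)/def2-SVP in the gas phase: the endo meta path, 27.2 kcal/mol; the exo meta path, 28.7 kcal/mol, and the endo para path, 29.3 kcal/mol, about the same; the exo para path, 30.8 kcal/mol.

What do the transition states look like? Bond orders are Wiberg bond orders in the IAO basis, at B3LYP-D3(BJ)/def2-SVP. Take the para pairing: C2-C1 has covered 44% of the way to its product bond order at the transition state of the exo para path, while C6-O7 has covered 40% of the way to its product bond order. At the transition state of the exo para path, C2-C1 and C6-O7 are about equally far along. In the endo arrangement, C2-C1 has covered 46% of the way to its product bond order at the transition state of the endo para path, and C6-O7 has covered 41% of the way to its product bond order. Now the meta pairing: C6-C1 has covered 47% of the way to its product bond order at the transition state of the endo meta path, and C2-O7 has covered 38% of the way to its product bond order. In the exo arrangement, C6-C1 has covered 46% of the way to its product bond order at the transition state of the exo meta path, and C2-O7 has covered 37% of the way to its product bond order. The para saddle points carry a synchronicity of 0.95 at the transition state of the exo para path and a synchronicity of 0.94 at the transition state of the endo para path. The meta saddle points carry a synchronicity of 0.89 at the transition state of the endo meta path and a synchronicity of 0.90 at the transition state of the exo meta path. As for the position along the path, the transition state is central in all four paths.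

Next, the two meta paths side by side. The endo meta path is favoured over the exo meta path, of the paths computed, and the barrier in electronic energy above the separated molecules at ωB97M-V/def2-TZVP//B3LYP-D3(BJ)/def2-SVP in the gas phase of the exo meta path lies 1.5 kcal/mol above that of the endo meta path. The para paths can be set against the same reference. Here the barrier in electronic energy above the separated molecules at ωB97M-V/def2-TZVP//B3LYP-D3(BJ)/def2-SVP in the gas phase of the endo para path lies 2.1 kcal/mol above that of the endo meta path. Beside it, the barrier in electronic energy above the separated molecules at ωB97M-V/def2-TZVP//B3LYP-D3(BJ)/def2-SVP in the gas phase of the exo para path lies 3.6 kcal/mol above that of the endo meta path.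

The products are the next question. In rising order of the reaction energy in electronic energy between the separate, relaxed molecules of the two sides at ωB97M-V/def2-TZVP//B3LYP-D3(BJ)/def2-SVP in the gas phase: the endo meta path, -25.8 kcal/mol, and the exo meta path, -25.8 kcal/mol, and the endo para path, -25.5 kcal/mol, and the exo para path, -25.5 kcal/mol, about the same.

A second set of barriers comes with the geometries themselves. The meta paths have a 22.3 kcal/mol barrier in electronic energy above the separated molecules at B3LYP-D3(BJ)/def2-SVP in the gas phase on the endo meta path and a 23.9 kcal/mol barrier in electronic energy above the separated molecules at B3LYP-D3(BJ)/def2-SVP in the gas phase on the exo meta path. The para paths have a 24.4 kcal/mol barrier in electronic energy above the separated molecules at B3LYP-D3(BJ)/def2-SVP in the gas phase on the endo para path and a 26.0 kcal/mol barrier in electronic energy above the separated molecules at B3LYP-D3(BJ)/def2-SVP in the gas phase on the exo para path.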